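Which groups sit on the reacting atoms of `COC[C@H:6]([CH:1]=[CH2:4])[O:7][CH-:2][c:9]1ccccc1>>COC/[CH:6]=[CH:1]/[CH2:4][C@H:2]([O-:7])[c:9]1ccccc1`? C2 bears the formal negative charge, one hydrogen and a phenyl ring, attached through C9, and it is bonded to the ether oxygen O7. O7 links C2 to C6. C6 is the stereocentre of the starting anion: it bears one hydrogen, a methoxymethyl group and a vinyl group, whose inner carbon is C1 and whose terminal methylene is C4.

How are the two carbons that meet connected in the starting anion? Read along the backbone, the atoms run C2, O7, C6, C1, C4. C1 and C4 share the double bond, and C2 is the carbon with the negative charge. The charged carbon and the terminal methylene therefore stand at the two ends of one chain.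

What has become of that chain in the product? C2 is now bonded directly to C4, and O7 stands on C2 alone, with the formal negative charge on it. C2 bears hydrogen, the phenyl ring, O7 and C4, and it is the stereocentre of the product. C6 bears no oxygen any more. The double bond stands between C6 and C1 and is drawn trans.

What kind of step is this? Both sides hold the same atoms and the same overall charge, so one anion rearranges into another. One carbon-carbon bond forms, one carbon-oxygen bond breaks, and the double bond changes place in the same step. The methoxymethyl group and the phenyl ring are drawn unchanged on both sides.

How high is the barrier to this rearrangement?

No structure was relaxed in a solvent: each number there rests on single points at the gas-phase geometries and is set against the gas phase; energies are electronic, at B3LYP-D3(BJ)/def2-SVP, the barrier counted from the minimum at the reactant end of the path; 0.5 kcal/mol or less counts as about the same.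

For this rearrangement the calculation gives a barrier of 2.3 kcal/mol in the gas phase.

Acetonitrile raises the barrier by 1.8 kcal/mol in the conductor-like model and raises it by 2.5 kcal/mol in SMD.

Toluene raises the barrier by 1.0 kcal/mol in the conductor-like model and raises it by 1.1 kcal/mol in SMD.

In the conductor-like model the barrier comes out 0.8 kcal/mol higher in acetonitrile than in toluene.

The charges are IAO charges.

The labelled atoms are C2 with its ring carbon C9, the ether oxygen O7, the stereocentre C6 and the vinyl carbons C1 and C4; at them C4-C2 forms, C6-O7 breaks, C1-C6 rises to a double bond and C4-C1 drops to a single bond.

Signs aside, the labelled atoms bear about as much charge at the transition state as at the reactant end of the path.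

Take 100 steps computed alike whose labelled atoms bear about as much charge, signs aside, at the transition state: acetonitrile in the conductor-like model lowers the barrier in 48 of them, leaves it about the same in 35 and raises it in 17; this step is among the 17 with the higher barrier; in SMD acetonitrile raises this step's barrier.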